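`CC(=O)OC[CH:9](COC(C)=O)[S:7][S@@:5](C)=[O:8]>>CC(=O)OC[C:9](COC(C)=O)=[S:7].C[S:5][OH:8]`

`C[S@:5](=[O:8])[S:7][CH:9](c1ccco1)c1ccco1>>C[S:5][OH:8].c1coc([C:9](c2ccco2)=[S:7])c1`

As drawn, from left to right, either reaction is a syn elimination of a thiosulfinate over five centres, giving a thiocarbonyl compound and a sulfenic acid.

The acetoxymethyl member and the 2-furyl member differ in one place: the pair of groups borne by C9. In the acetoxymethyl member, C9 carries two acetoxymethyl groups, each a methylene carbon bonded to C9 and to the oxygen of an acetate ester. In the 2-furyl member, C9 carries two 2-furyl groups, each a five-membered ring of four carbons and one oxygen, bonded to C9 through the ring carbon next to that oxygen. The rest of the reacting framework is common to both: C9 also holds H9 and S7, S7 is bonded to S5, and S5 bears a methyl group and is double-bonded to O8. In both reactions, H9 passes from C9 to O8: H9-O8 forms and H9-C9 breaks. S7-S5 breaks as well. C9-S7 rises to a double bond, and S5-O8 drops to a single bond. At the transition state, C9, S7, S5, O8 and H9 form a ring of five atoms. The varied groups stand directly on C9, an atom that gives up H9. Each member yields a thiocarbonyl compound, in which S7 is double-bonded to C9 and the two groups of that member remain on C9. The sulfenic acid is the same molecule for both members: S5 bears the methyl group and is bonded to O8, which bears the former H9.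

At 1.0 kcal/mol or less a gap counts as too close to call; electronic energy and the gas phase apply to every barrier here; one set of geometries, from B3LYP-D3(BJ)/def2-SVP, serves both levels; for either member a barrier is the height above the reactant at its lowest located minimum. At B3LYP/def2-SVP one finds a barrier of 14.4 kcal/mol for the acetoxymethyl member and of 9.8 kcal/mol for the 2-furyl member; between the two lies a gap of 4.6 kcal/mol, the 2-furyl member being the lower. At B3LYP-D3(BJ)/def2-SVP, the acetoxymethyl member has a barrier of 15.0 kcal/mol and the 2-furyl member one of 11.2 kcal/mol, a gap of 3.8 kcal/mol with the 2-furyl member as the lower. Going from B3LYP/def2-SVP to B3LYP-D3(BJ)/def2-SVP, the barrier of the acetoxymethyl member moves by +0.6 kcal/mol, that of the 2-furyl member by +1.4 kcal/mol; the gap, the 2-furyl member's barrier less the acetoxymethyl member's, goes from -4.6 kcal/mol to -3.8 kcal/mol: a move of 0.8 kcal/mol. Taking the counted pairs of the class together, 64 pairs of 51 reactions, 0.9 kcal/mol is the median size of a barrier's move and 0.6 kcal/mol that of a gap's; eight of ten gaps move by 1.0 kcal/mol or less; among the 27 pairs with a called gap at B3LYP/def2-SVP the order is the same at B3LYP-D3(BJ)/def2-SVP for 23, the other way round for none and too close to call for 4; the count takes in this pair too. Should a further pair of this class come up, the estimate of the gap at B3LYP-D3(BJ)/def2-SVP is the gap at B3LYP/def2-SVP, to within 1.0 kcal/mol in eight cases of ten; a barrier by itself moves by 0.9 kcal/mol in the median, more than a gap (0.6 kcal/mol) but less than twice as far; how true either level is lies outside these numbers. For this pair the gap's move is 0.8 kcal/mol: within the 1.0 kcal/mol that covers eight cases of ten; the order of the two holds, with the 2-furyl member the lower at B3LYP/def2-SVP as at B3LYP-D3(BJ)/def2-SVP.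

How often such an estimate holds was counted on some computed cases of the class; for further cases it may hold less often.

A basis as small as def2-SVP describes oxidised sulfur poorly. On the same geometries the more reliable ωB97M-V/def2-TZVP gives barriers of 25.0 kcal/mol for the acetoxymethyl member and 23.4 kcal/mol for the 2-furyl member.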